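The forecaster worked from the drawn structures, the bonds that change, the level and the medium, and it saw no number of the calculation. What lay hidden from it was the height of the saddle point and the distance each bond has moved there. The step as drawn is `[H]/N=[C:6](\[C:4]#N)[NH:7][C:9](=O)O>>N#[C:4][C:9](=O)O.N=[C:6]=[NH:7]`. C6 carries the cyano carbon C4, an imine nitrogen and N7, and N7 links C6 to the acid carbon C9. In the same step C9-C4 forms, C6-C4 breaks and N7-C9 breaks, while N7-C6 rises to a double bond. The reacting atoms C4, C6, N7 and C9 form a ring of four atoms at the transition state.

The forecaster judged the step to be a concerted four-centre shift of the cyano group. The forecaster reasoned that such a shift across a nitrogen bridge had no low-energy concerted path. The cyano group should still be a good migrating group, since it could carry partial negative charge while bonded to both carbons. The fragment left at C6 should gain from the lone pairs on both nitrogens, and the electrophilic C9 should help the incoming group. These factors should lower the barrier below that of an alkyl shift, but the four-membered arrangement and the loss of a strong carbon-nitrogen sigma bond should still weigh against it. The forecaster concluded with a single figure for the barrier. The forecaster pictured the cyano carbon roughly midway between C6 and C9. The forecaster expected N7-C9 to be stretched and still unbroken, since its cleavage should pay only once the cyano group had started to attach to C9. The transition state should therefore sit in the middle of the path and at neither end.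

For the energies that follow, barriers are counted from the minimum at the reactant end of the path; unless something else is named they are given in electronic energy, in the gas phase, at ωB97M-V/def2-TZVP//B3LYP-D3(BJ)/def2-SVP. In the calculation, keeping the structures of the saddle point and of the minima on both sides as B3LYP-D3(BJ)/def2-SVP gave them, the barrier in electronic energy above the minimum at the reactant end of the path in the gas phase is 81.4 kcal/mol at B3LYP-D3(BJ)/def2-SVP, 81.2 kcal/mol at M06-2X/def2-TZVP and 80.4 kcal/mol at ωB97M-V/def2-TZVP. The blind forecast of 48.0 kcal/mol for the barrier in electronic energy above the minimum at the reactant end of the path at ωB97M-V/def2-TZVP//B3LYP-D3(BJ)/def2-SVP in the gas phase lies 32.4 kcal/mol under the calculated value. The step carries a 24.5 kcal/mol reaction energy in electronic energy between the minima at the two ends of the path at ωB97M-V/def2-TZVP//B3LYP-D3(BJ)/def2-SVP in the gas phase.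

The optimised structures give the departing cyano bond as C6-C4 at 1.46 Å at the reactant end of the path and then C6-C4 at 2.23 Å at the transition state. The forecast of 2.05 Å for C6-C4 is 0.18 Å shorter than the calculated value. The bond from the bridging nitrogen to the acid carbon appears as N7-C9 at 1.39 Å at the reactant end of the path and then N7-C9 at 1.55 Å at the transition state. The forecast of 1.70 Å for N7-C9 is 0.15 Å longer than the calculated value and counts as a hit. The new bond has C9-C4 at 1.91 Å and ends as C9-C4 at 1.48 Å at the product end of the path. At the transition state the cyano carbon thus lies nearer to C9 than to C6, whereas the forecaster pictured it roughly midway.

For the state of the bonds, by bond order is meant the Wiberg bond order in the IAO basis, by charge the IAO charge, at B3LYP-D3(BJ)/def2-SVP. The saddle point carries C9-C4 with a bond order of 0.46 at the transition state, C6-C4 with a bond order of 0.18 and N7-C9 with a bond order of 0.73. The remaining bond of the ring has N7-C6 with a bond order of 1.49. Set against the ends of the path, C6-C4 has covered 83% of the way to its product bond order. For the new bond, C9-C4 has covered 48% of the way to its product bond order. In the ring's other breaking bond, N7-C9 has covered 33% of the way to its product bond order. The three forming and breaking bonds have made 55% of their change in bond order on average. On the position of the saddle point along the path, the blind forecast that the transition state would be central holds: the saddle point is central.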